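Notes on a fork: one starting ring, `C[C@H:2]1[O:8][C:4](=O)[CH2:9][CH:1]=[C:6]1c1cccc([N+](=O)[O-])c1`, and two ways out of it, both losing carbon dioxide. The bonds that change are the same on both paths, and what differs is the name of the alkene that comes out. The Z-alkene path is `C[C@H:2]1[O:8][C:4](=O)[CH2:9][CH:1]=[C:6]1c1cccc([N+](=O)[O-])c1>>C/[CH:2]=[C:6](\c1cccc([N+](=O)[O-])c1)[CH:1]=[CH2:9].O=[C:4]=[O:8]`. The E-alkene path is `C[C@H:2]1[O:8][C:4](=O)[CH2:9][CH:1]=[C:6]1c1cccc([N+](=O)[O-])c1>>C/[CH:2]=[C:6](/c1cccc([N+](=O)[O-])c1)[CH:1]=[CH2:9].O=[C:4]=[O:8]`. Read side by side, the two lines carry the same labels, and the one difference is a single stereo mark at C6.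

Walk round the ring, so I can redo this from the drawing alone. C2 carries the methyl group and one hydrogen, and it is bonded to O8. O8 goes on to C4, the carbonyl carbon. C4 goes on to the methylene carbon C9, C9 to C1, and C1 is double-bonded to C6. C6 carries the nitrophenyl group and is bonded back to C2. That is a six-membered ring.

Now the bookkeeping. Two bonds break: C9-C4 and C2-O8. No new connection appears between atoms that were apart, and no hydrogen moves. The remaining changes are shifts of order. C9-C1 rises to a double bond, C6-C2 rises to a double bond, and C1-C6 drops to a single bond. O8-C4 rises to a double bond, and with the carbonyl already on C4 that completes carbon dioxide.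

The diene is `[CH2:9]=[CH:1]/[C:6](=[CH:2]/C)c1cccc([N+](=O)[O-])c1` on one path and `[CH2:9]=[CH:1]/[C:6](=[CH:2]\C)c1cccc([N+](=O)[O-])c1` on the other, and the alkene that names each path is the new C6-C2 double bond. Each path is a single step with one transition state, running from the ring to the diene and `O=C=O`.

Open questions, then. Of the two breaking bonds, which has come further at each transition state? Where along the path does each transition state stand? How high is each barrier, and how wide is the gap between them? Does the alkene geometry alter how the bonds move at all?

A word on the yardstick: the bond orders are of Wiberg's kind, in the IAO basis, at B3LYP-D3(BJ)/def2-SVP. Taking the breaking bonds path by path, C2-O8 is further along than C9-C4 at the Z-alkene transition state. The other branch gets the same question, and at the E-alkene transition state, C2-O8 is further along than C9-C4. As for position along the reaction coordinate, the transition state is central in both paths.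

Next, the heights of the two saddle points. What follows is electronic energy at ωB97M-V/def2-TZVP on geometries from B3LYP-D3(BJ)/def2-SVP in the gas phase wherever nothing else is named, with each barrier counted from the reactant at its lowest located minimum. Going from the Z-alkene path to the E-alkene path raises the barrier in electronic energy above the reactant at its lowest located minimum at ωB97M-V/def2-TZVP//B3LYP-D3(BJ)/def2-SVP in the gas phase by 8.0 kcal/mol, from 42.3 kcal/mol to 50.3 kcal/mol. On these barriers, the Z-alkene path is favoured over the E-alkene path, of the paths computed.

That leaves the question of what sets the two transition states apart. Do the bonds move differently on the two branches? Here the two paths are about the same in the mean share of their change in bond order that the two breaking bonds have made, the share of its change in bond order that C9-C4 has made, the share of its change in bond order that C2-O8 has made and the synchronicity, all at the transition state.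

The product sides come next, each diene beside its carbon dioxide. The first branch has a reaction energy of 2.8 kcal/mol in electronic energy between the separate, relaxed molecules of the two sides at ωB97M-V/def2-TZVP//B3LYP-D3(BJ)/def2-SVP in the gas phase on the Z-alkene path. The second branch has a reaction energy of 4.3 kcal/mol in electronic energy between the separate, relaxed molecules of the two sides at ωB97M-V/def2-TZVP//B3LYP-D3(BJ)/def2-SVP in the gas phase on the E-alkene path. Side by side, the reaction energy in electronic energy between the separate, relaxed molecules of the two sides at ωB97M-V/def2-TZVP//B3LYP-D3(BJ)/def2-SVP in the gas phase on the Z-alkene path, 2.8 kcal/mol, is lower than that on the E-alkene path, 4.3 kcal/mol.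

One more question for later: how does the gap look at the level used for the geometries? The barrier in electronic energy above the reactant at its lowest located minimum at B3LYP-D3(BJ)/def2-SVP in the gas phase on the Z-alkene path, 37.1 kcal/mol, is lower than that on the E-alkene path, 44.5 kcal/mol.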